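`[N-:3]=[N+:8]=[O:4].O=C(Oc1ccccc1)[CH:7]=[CH2:6]>>O=C(Oc1ccccc1)[C@H:7]1[N:3]=[N:8][O:4][CH2:6]1`

`[N-:3]=[N+:8]=[O:4].CC(C)OC(=O)[CH:7]=[CH2:6]>>CC(C)OC(=O)[C@H:7]1[N:3]=[N:8][O:4][CH2:6]1`

One class holds both reactions shown: taken from left to right as drawn, either one is a 1,3-dipolar cycloaddition of nitrous oxide to an alkene.

Both the phenyl member and the isopropyl member have nitrous oxide on the left-hand side, an open chain of N3, N8 and O4 in which N3 carries a formal negative charge and N8 a formal positive charge. Beside it stands an alkene whose double bond C6-C7 joins a terminal methylene carbon, C6, to C7, and C7 bears an ester group. The right-hand side holds one molecule, a ring of five atoms in the sequence C7, N3, N8, O4, C6, with the ester group on C7. Two bonds form, O4-C6 and N3-C7. C6-C7 drops to a single bond, O4-N8 drops to a single bond, and the formal charges on N3 and N8 are gone. The one group that is changed is the substituent on the ester oxygen: phenyl in the phenyl member, isopropyl in the isopropyl member. On each side it sits further off from the atoms whose bonds change: the carbonyl carbon stands on C7, the ester oxygen on that carbon, and the group on that oxygen, with two atoms between the group and C7.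

Reactants and products keep their gas-phase structures, and the solvent model is applied to these in a single-point calculation; a reaction energy is, for both members, the difference between the separate, relaxed molecules of the two sides, left-hand side subtracted from right-hand side; which member has the lower, that is the more negative, reaction energy is said only for differences above 1.0 kcal/mol; the level B3LYP-D3(BJ)/def2-SVP and electronic energy are common to the four reaction energies.

Taken in the gas phase, the reaction energy is -2.7 kcal/mol in the phenyl member's case and -3.8 kcal/mol in the isopropyl member's, so that the isopropyl member lies 1.1 kcal/mol lower.

In a conductor-like polarizable continuum model of toluene the phenyl member shows a reaction energy of -4.0 kcal/mol, the isopropyl member one of -4.7 kcal/mol, 0.7 kcal/mol from each other: no lower member is named.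

The isopropyl member's reaction energy less the phenyl member's equals the energy of an exchange on paper, in which the isopropyl member's reaction runs forwards and the phenyl member's backwards.

Between the gas phase and the conductor-like model of toluene the shifts in reaction energy are -1.3 kcal/mol for the phenyl member, -0.9 kcal/mol for the isopropyl member: the difference goes from -1.1 kcal/mol to -0.7 kcal/mol, a change of 0.4 kcal/mol.

From 211 reactions of this class 242 pairs were formed and counted: this change of medium shifts a reaction energy by 1.0 kcal/mol and the difference within a pair by 0.3 kcal/mol, median sizes; in eight pairs out of ten the difference changes by at most 0.6 kcal/mol; a lower member can be named in the gas phase in 177 pairs: in the conductor-like model of toluene the same member is lower in 166, the other in none, and the call is too close in 11; this pair was itself counted for the class.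

Looking ahead to the next pair of this class, take the difference as it stands in the gas phase and use that value in the conductor-like model of toluene: eight pairs out of ten stay within 0.6 kcal/mol; the ranking is kept in 166 of 177 ranked pairs; single reaction energies are shifted at least twice as much, 1.0 kcal/mol against 0.3 kcal/mol in the median; the counts compare one setting with the other and give no verdict on the continuum model.

In this pair the difference changes by 0.4 kcal/mol, within the rule's 0.6 kcal/mol; in the gas phase the lower reaction energy belongs to the isopropyl member; in the conductor-like model of toluene the call is too close.

How often such an estimate holds was counted on some computed cases of the class; for further cases it may hold less often.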